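Let us begin with what the forecaster could see, and what not. On the board are two molecules, the bonds that change and the drawn product; no energy, no length and no bond order of the calculation was on view. To fix names, partner A is `C[Si](C)(C)[N:6]=[N+:1]=[N-:5]`, which bears N1, N5 and N6, and partner B is `C[C:2]1=[CH:9]C1`, which bears C2 and C9. In the azide, N6 carries the trimethylsilyl group, N1 is the central nitrogen and N5 is the terminal one. In the other molecule C2 carries the methyl group, C9 carries a hydrogen, and both sit in a three-membered ring. N6-C9 forms and N5-C2 forms, so a new ring closes onto the small one. C9-C2 drops to a single bond, and so does N6-N1.

Now the reasoning from the structures alone. The forecaster reasoned that both new bonds would close in one transition state. It thought that the double bond inside the small ring would give up a great deal of energy once its two carbons became tetrahedral. The product should therefore lie well below the reactants, and the barrier was expected to be small for an azide addition. The forecaster argued that the methyl group would help a little as well. From a small barrier and a very stable product the forecaster inferred that the transition state should come early, with both new bonds expected to be still long. The forecaster judged that N6-C9 would be the shorter contact, since C9 has no methyl group next to the silyl-bearing nitrogen. N5-C2 was expected to trail slightly, because it goes to the carbon that carries the methyl group.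

We turn to the optimised saddle point, where the reacting atoms form a ring of five atoms, and we take the geometry bond by bond. On the side of the silyl-bearing nitrogen the structure has N6-C9 at 2.19 Å at the transition state. For that contact, the forecast of 2.20 Å for N6-C9 was 0.01 Å too long, which counts as a hit. On the side of the terminal nitrogen we read N5-C2 at 2.22 Å. The forecast of 2.32 Å for N5-C2 was 0.10 Å too long, which counts as a hit.

How far have these two bonds come? A word on definitions: bond orders are Wiberg bond orders in the IAO basis and charges are IAO charges, at B3LYP-D3(BJ)/def2-SVP. In the calculation, N6-C9 has made 29% of its change in bond order at the transition state, and N5-C2 has made 27% of its change in bond order. Inside the small ring we find a C9-C2 bond order of 1.55. On the position of the saddle point along the path, the blind forecast that the transition state would be early holds: this is an early transition state.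

What remains is the height of the climb. Our convention for energies: the level is ωB97M-V/def2-TZVP//B3LYP-D3(BJ)/def2-SVP in the gas phase and the energies are given in electronic energy, unless something else is named; a barrier is counted from the separated molecules. We can split the climb into what each molecule pays and what the pair gets back: the 18.5 kcal/mol of electronic energy to distort partner A, the 7.5 kcal/mol of electronic energy to distort partner B and the electronic interaction energy of -13.6 kcal/mol between them add up to the barrier of 12.4 kcal/mol in electronic energy above the separated molecules at B3LYP-D3(BJ)/def2-SVP in the gas phase. With the reference functional on the same geometries, we arrive at a barrier of 17.6 kcal/mol in electronic energy above the separated molecules at ωB97M-V/def2-TZVP//B3LYP-D3(BJ)/def2-SVP in the gas phase. Set against this number, the blind forecast of 10.0 kcal/mol for the barrier in electronic energy above the separated molecules at ωB97M-V/def2-TZVP//B3LYP-D3(BJ)/def2-SVP in the gas phase was 7.6 kcal/mol too low.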